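Here is the step, and you start with what sits on the reacting atoms: `C[N+:4](=[CH2:1])[N-:9]C(=O)C(F)(F)F.CC(=O)[C:2](C)=[CH2:7]>>CC(=O)[C@@:2]1(C)[CH2:1][N:4](C)[N:9](C(=O)C(F)(F)F)[CH2:7]1`. On the left of the arrow, N4 carries a formal plus charge and a methyl group, and a double bond joins it to the methylene carbon C1. Its neighbour N9 carries the formal minus charge and the trifluoroacetyl group. In the other molecule, C2 carries a methyl group and an acetyl group, and a double bond joins it to the methylene end C7.

What must change to get from left to right? Compare the two sides, atom by atom. C1-C2 forms, N9-C7 forms, C1-N4 drops to a single bond, and C2-C7 drops to a single bond. The product holds a five-membered ring, which runs through C2, C1, N4, N9 and C7, and its formal charges are gone.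

The step drawn here, read from left to right, is a 1,3-dipolar cycloaddition of an azomethine imine to an alkene.

The saddle point of this step has the endo shape, with the carbonyl of the acetyl group s-cis to the C2-C7 double bond. It and the minima on both sides were optimised at B3LYP-D3(BJ)/def2-SVP, and every other level in this case is a single point on those geometries. So you have some open questions. How far does the barrier differ from level to level? How high is it at each level? And what does the whole step come to?

For everything that comes, here the level is B3LYP-D3(BJ)/def2-SVP in the gas phase, energies are told in electronic energy and a barrier is measured from the separated molecules, save where something else is named.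

Take the other levels one basis set after another, and begin with the shifts. For the first of the two, in electronic energy in the gas phase, the change from B3LYP-D3(BJ)/def2-SVP to M06-2X/6-311+G(d,p)//B3LYP-D3(BJ)/def2-SVP raises the barrier, counted from the separated molecules, by 5.3 kcal/mol. For the second, in electronic energy in the gas phase, the change from B3LYP-D3(BJ)/def2-SVP to M06-2X/def2-TZVP//B3LYP-D3(BJ)/def2-SVP raises the barrier, counted from the separated molecules, by 8.0 kcal/mol.

And the barriers themselves? In the calculation, the barrier in electronic energy above the separated molecules in the gas phase, always with the saddle point and the minima on both sides as optimised at B3LYP-D3(BJ)/def2-SVP, comes to 1.1 kcal/mol at B3LYP-D3(BJ)/def2-SVP, 6.4 kcal/mol at M06-2X/6-311+G(d,p) and 9.1 kcal/mol at M06-2X/def2-TZVP.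

Now look at the whole step, from the two molecules on the left to the ring on the right. The calculation starts you off with a reaction energy of -41.6 kcal/mol at B3LYP-D3(BJ)/def2-SVP in the gas phase, in electronic energy, between the separate, relaxed molecules of the two sides. Next comes a reaction energy of -43.0 kcal/mol at M06-2X/6-311+G(d,p)//B3LYP-D3(BJ)/def2-SVP in the gas phase, in electronic energy, between the separate, relaxed molecules of the two sides. The last entry for this ring is a reaction energy of -39.9 kcal/mol at M06-2X/def2-TZVP//B3LYP-D3(BJ)/def2-SVP in the gas phase, in electronic energy, between the separate, relaxed molecules of the two sides.

One question is left, and you take it at the level of the geometries. What happens to the count when the two molecules already sit next to each other? For that starting point the calculation has a barrier of 5.9 kcal/mol at B3LYP-D3(BJ)/def2-SVP in the gas phase, in electronic energy, above the complex of the two partners. Counted from the complex of the two partners the barrier in electronic energy at B3LYP-D3(BJ)/def2-SVP in the gas phase is 4.8 kcal/mol higher than counted from the separated molecules. The depth of the complex is no sharp number here: in a double-zeta basis close partners borrow each other's basis functions, and that lowers both the complex and the transition state by a few kcal/mol against the separated molecules.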